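A: `[Pd+:6](<-[P:3](C1CCCCC1)(C1CCCCC1)C1CCCCC1)(<-[OH:5][B-:2]1([c:1]2ccc(F)cc2)OCCO1)[c:4]1ccsc1/C=C1/C(NC(=O)S1)=O>>[Pd:6]([c:1]1ccc(cc1)F)(<-[P:3](C1CCCCC1)(C1CCCCC1)C1CCCCC1)(<-[OH:5][B:2]1OCCO1)[c:4]1c(scc1)/C=C1\SC(=O)NC1=O`

B: Begin at the fluorine. It sits on a benzene ring, and across that ring lies C1, the carbon that carries B2.

A: B2 belongs to a dioxaborolane ring built from ethylene glycol. Its remaining oxygen, O5, bears a hydrogen and sends an arrow to Pd6, which brings us to the metal.

B: Pd6 also holds C4 of a thiophene ring. The neighbouring ring carbon, next to the ring sulfur, carries an alkene link to a thiazolidinedione ring with its sulfur, its nitrogen-hydrogen group and its carbonyl groups. A further arrow ends on the metal. The phosphine is tricyclohexylphosphine, bound through P3.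

A: What kind of step is drawn here?

B: The drawing shows a transmetalation from boron to palladium.

A: Which bonds change?

B: Pd6-C1 forms and C1-B2 breaks.

A: Where do the shapes and energies come from?

B: The energies and geometries stem from OrbMol v2, which is a neural network potential.

A: The drawing gives the fluorophenyl group no line to the metal. How far away does it begin?

B: At the start C1 is bound to B2 and already reaches the fourth site on Pd6. Pd6-C1 is 2.32 Å at the outset, 2.14 Å at the top and 2.03 Å at the finish.

A: What happens at boron on the way?

B: C1-B2 is 1.64 Å at the outset and 2.00 Å at the top. B2-O5 goes from 1.56 Å at the outset to 1.46 Å at the top and to 1.39 Å at the finish.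

A: Does O5 keep its hold on the metal?

B: Pd6-O5 is 2.12 Å at the outset and 2.16 Å at the top.

A: What arrangement surrounds Pd6 during the transfer?

B: At the top the four atoms on Pd6 pair off, C1 across from P3 and O5 across from C4. The angle C4-Pd6-O5 is 172° at the outset, 168° at the top and 169° at the finish. Pd6-P3 passes from 2.29 Å through 2.35 Å at the top to 2.43 Å.

A: At the finish, the drawing puts the fluorophenyl group on Pd6, with B2 and its glycol ring hanging from O5. What does the climb cost?

B: Energies are gas-phase electronic energy, counted from the starting minimum. The path crosses a saddle point 10.3 kcal/mol above the start. The barrier is that of a single initial conformer.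

A: And the overall energy change?

B: The end lies 3.0 kcal/mol below the start. The potential approximates ωB97M-V/def2-TZVPD. The product faces a return barrier of 13.3 kcal/mol. The remaining steps of the cycle were not computed.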